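Here is the structure.

`[O:3]=[C:5]([NH:7][c:4]1[c:6](C(=[O:8])c2c(cccc2)F)c(nn1C)C)[CH2:1]N(CC)CC`

Start at the diethylamino nitrogen, step through the methylene C1 to the carbonyl C5 with its oxygen O3, and you reach N7, which carries H7 and joins the pyrazole ring at C4. One neighbour of C4 is a ring nitrogen bearing a methyl group; the other is C6, which holds a ketone with oxygen O8, and that ketone leads on to a fluorinated benzene ring. The bond to watch is C5-N7. What happens here is a turn about the carbon-nitrogen bond in an N-aryl amide. H7 and C4 trade places: H7 is on the side of O3 at the outset, C4 at the finish. Both energies and geometries were taken from a neural network potential named OrbMol v2.

The forecaster saw the drawing, the kind of step and a note on the starting form, and no number. It read the outset as the unusual cis form of a secondary amide and the finish as the ordinary trans form, and it judged the finish clearly lower. Its reasoning was that the finish removed the crowding between the aminomethyl arm and the ring with its methyl-bearing nitrogen. The finish also let H7 reach the diethylamino nitrogen in a small contact and keep a hydrogen bond to O8 with the ring lying almost in plane, a contact the outset had to twist or compromise. For the barrier it looked to the lost conjugation between the lone pair on N7 and the carbonyl, and it reasoned that N7 also donated into the electron-poor ring, which weakened the amide resonance and spared the saddle point some of the usual penalty. It estimated the climb from the trans side first and then subtracted the gap, as the outset already sat uphill. At the saddle point it pictured C5-N7 losing its partial double bond and stretching toward a single bond to a pyramidalised nitrogen.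

Energies are gas-phase electronic energy, counted from the starting minimum. The path climbs over a barrier of 11.5 kcal/mol. A single initial conformer stands behind the barrier. The second minimum sits 6.5 kcal/mol below the first, which leaves a barrier of 18.0 kcal/mol for the way back. C5-N7 is 1.39 Å at the outset, 1.44 Å at the top and 1.39 Å at the finish. The torsion angle O3-C5-N7-H7 goes from about 10° through 62° at the top to about 160°, and the torsion O3-C5-N7-C4 is about 165° at the outset, -86° at the top and about 20° at the finish. At the outset the angle sum at N7 is 355°, at the top about 355°, at the finish 350°. At the top N7 is thus flatter than the pyramidalised nitrogen the forecaster pictured. At the top C5-O3 stands at 1.20 Å; it is 1.21 Å at the outset and 1.21 Å at the finish. The distance H7···O8 runs from 3.4 Å at the outset to 1.9 Å at the top and to 2.1 Å at the finish. The group joined through C1-C5 turns as well, and N7-C4 turns as well on the way. OrbMol v2 was built to copy ωB97M-V/def2-TZVPD. At the outset the departure from flat about N7-C4 is about 70°, at the top about 15°, at the finish about 55°. The finish is thus more twisted than the forecaster's picture of a ring lying almost in plane. Just one of the two paths over the top was computed. On the barrier the forecaster offered 12.0 kcal/mol, which is 0.5 kcal/mol too high. The guess of -6.5 kcal/mol for the end minus the start met the computed value, and the forecast of 1.44 Å for the axis at the transition state met the computed value.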